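`FC(F)(F)[C:5]1=[CH:7][C@@H:2](C2CC2)[O:3]1>>FC(F)(F)[C:5](/[CH:7]=[CH:2]/C1CC1)=[O:3]`

`FC(F)(F)[C:5]1=[CH:7][C@@H:2](F)[O:3]1>>FC(F)(F)[C:5](/[CH:7]=[CH:2]/F)=[O:3]`

Each of the two reactions drawn here, read from left to right, is a four-electron ring opening of a 2H-oxete.

A single group separates the two structures: the cyclopropyl member carries a cyclopropyl ring on C2, and the fluoro member carries a fluorine atom at that position. Each reactant is a four-membered ring made up of C2, O3, C5 and C7. The ring oxygen O3 is joined to C2 and to C5, and C5 is joined to C7 by a double bond. C5 bears a trifluoromethyl group in both members and C7 bears one hydrogen. C2 is a stereocentre, holding one hydrogen beside the varied group. The bond changes are the same in both reactions: O3-C2 breaks, O3-C5 rises to a double bond, C7-C2 rises to a double bond, and C5-C7 drops to a single bond. The varied group therefore stands directly on a reacting atom, the carbon that gives up its bond to the ring oxygen. Each product is an open-chain trifluoromethyl ketone, with C5 as the carbonyl carbon and O3 as its oxygen. Its carbon-carbon double bond is drawn trans, and C2 at the far end of that bond carries the cyclopropyl ring, still intact, or the fluorine atom.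

Either member's barrier starts from the reactant at its lowest located minimum; the energies at both levels rest on the geometries optimised at B3LYP-D3(BJ)/def2-SVP; the kind of energy and the medium stay the same throughout: electronic energy, in the gas phase; at 1.0 kcal/mol or less a gap counts as too close to call.

For the cyclopropyl member the barrier at B3LYP-D3(BJ)/def2-SVP is 17.5 kcal/mol, for the fluoro member it is 17.7 kcal/mol; the gap, 0.2 kcal/mol, is too close to call.

The barriers at B3LYP-D3(BJ)/def2-TZVP are 15.1 kcal/mol for the cyclopropyl member and 16.4 kcal/mol for the fluoro member: the two lie 1.3 kcal/mol apart, and the cyclopropyl member has the lower barrier.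

With the change of level the cyclopropyl member's barrier moves by -2.4 kcal/mol and the fluoro member's by -1.3 kcal/mol; the gap, the fluoro member's barrier less the cyclopropyl member's, goes from +0.2 kcal/mol to +1.3 kcal/mol: a move of 1.1 kcal/mol.

Across 368 counted pairs of 264 reactions in this class, barriers move by 1.8 kcal/mol in the median, gaps by 0.3 kcal/mol, each taken without its sign; in eight of ten pairs the gap moves by 0.6 kcal/mol at most; where the gap is called at B3LYP-D3(BJ)/def2-SVP, in 296 pairs, the order holds at B3LYP-D3(BJ)/def2-TZVP in 291, turns in none and is too close to call in 5; the count holds this pair too.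

If a further pair of this class is in question, carry the gap over from B3LYP-D3(BJ)/def2-SVP to B3LYP-D3(BJ)/def2-TZVP unchanged and allow 0.6 kcal/mol, which covers eight cases of ten; a single barrier is another matter: its median move, 1.8 kcal/mol, is at least twice the gap's, 0.3 kcal/mol; none of these numbers says how accurate either level is.

For this pair the gap's move is 1.1 kcal/mol: beyond the 0.6 kcal/mol of eight in ten; and an order that cannot be called at B3LYP-D3(BJ)/def2-SVP is called at B3LYP-D3(BJ)/def2-TZVP: the lower barrier is the cyclopropyl member's.

How often such an estimate holds was counted on some computed cases of the class; for further cases it may hold less often.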